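In `C/[N:7]=[C:1](\N)[C:6](=[O:2])[NH:3]N>>C[N:7]([C:1](N)=[C:6]=[O:2])[NH:3]N`, the bond to make is N3-N7 and the bond to break is N3-C6. A nitrogen-nitrogen bond forms, a carbon-nitrogen bond breaks, a carbon-carbon single bond becomes a double bond and a carbon-nitrogen double bond becomes a single bond: this pattern the step shares with the other members of its class, steps that start from one molecule, all from a public data set, all recomputed alike. The class takes in which changing bonds share an atom and leaves out all else in a structure; in size the members go up to 9 non-hydrogen atoms. As someone who makes molecules, I look first at what hangs on each reacting atom. The starting molecule is an open chain built around a carbonyl group. C6 carries O2 as its carbonyl oxygen and is tied on one side to N3 and on the other to C1. N3 is the inner nitrogen of a hydrazide end: it bears one hydrogen and a terminal amino group. C1 is the central carbon of an amidine unit, with an amino group of its own and a double bond to N7, and N7 bears a methyl group. N3 and N7 stand three bonds apart in the drawing, along the path through C6 and C1. In this step, N3 with its amino group passes from C6 over to N7. C1-N7 drops to a single bond and C6-C1 rises to a double bond. At the saddle point, N3, C6, C1 and N7 form a four-membered ring, and O2 lies outside it. New in the product are a ketene unit running through C1, C6 and O2, with the amino group on C1, and a chain of three nitrogens, in which N7 bears the methyl group, C1 and N3. Geometries from B3LYP-D3(BJ)/def2-SVP; on them electronic energies in the gas phase, barriers from the minimum at the reactant end of the path. The barrier of this step: 97.5 kcal/mol at B3LYP/def2-SVP; 97.0 kcal/mol at B3LYP-D3(BJ)/def2-SVP; the move, -0.5 kcal/mol. Among the 67 steps of its class computed alike the median move is -0.4 kcal/mol; between -1.0 kcal/mol and 0.0 kcal/mol lie eight of ten: this step lies inside that span. A small median move, -0.4 kcal/mol: the allowance is what to mind; what carries over to a next step computed alike is the barrier at B3LYP/def2-SVP plus the class's median, with an allowance of 0.6 kcal/mol, as an estimate of the barrier at B3LYP-D3(BJ)/def2-SVP: the sum lay that near in eight of ten or more of the steps counted. If nothing is added, this step's barrier at B3LYP/def2-SVP is 0.5 kcal/mol off the one at B3LYP-D3(BJ)/def2-SVP; the class's median added gives a sum of 97.1 kcal/mol, 0.1 kcal/mol away: within the allowance. This step is one of the 67 steps counted.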